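`Clc1ccccc1[C@@H:1]([CH:2]=[CH2:3])[O:8][C:9]#[N:7]`

I start with the bonds. N7-C3 forms. O8-C1 breaks. That is the core of the step, read off `Clc1ccccc1[C@@H:1]([CH:2]=[CH2:3])[O:8][C:9]#[N:7]>>Clc1ccccc1/[CH:1]=[CH:2]/[CH2:3][N:7]=[C:9]=[O:8]`.

Now the bonds between them. C1-C2 rises to a double bond. C2-C3 drops to a single bond. On the other arm sit O8, C9 and N7, the cyanate group, which is bound through O8 in `[CH2:3]=[CH:2][C@@H:1]([O:8][C:9]#[N:7])c1ccccc1Cl`. C9-O8 rises to a double bond, and N7-C9 drops to a double bond. The group ends up attached through N7 in `O=C=NC/C=C/c1ccccc1Cl`.

I count the reacting atoms: C1, C2, C3, N7, C9, O8. At the saddle point they form a ring of six atoms. The chlorophenyl ring stays on C1 throughout and changes no bond.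

The saddle point and the minima on both sides were optimised at B3LYP-D3(BJ)/def2-SVP. All other levels are single points on those geometries. My questions, then. How high is the barrier at the geometry's own level? What does each of the other levels give for it? By how much does each one differ from the geometry's own level?

One convention before any energy: barriers are counted from the reactant at its lowest located minimum; unless something else is named they are given in electronic energy, in the gas phase, at B3LYP-D3(BJ)/def2-SVP.

For the barrier at the geometry's own level, the calculation gives a barrier in electronic energy above the reactant at its lowest located minimum at B3LYP-D3(BJ)/def2-SVP in the gas phase that comes to 10.4 kcal/mol.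

I take away the dispersion term and keep the basis set. That single point yields a barrier in electronic energy above the reactant at its lowest located minimum at B3LYP/def2-SVP//B3LYP-D3(BJ)/def2-SVP in the gas phase that comes to 11.4 kcal/mol.

I put the term back and change the basis set. Here I get a barrier in electronic energy above the reactant at its lowest located minimum at B3LYP-D3(BJ)/6-31G(d)//B3LYP-D3(BJ)/def2-SVP in the gas phase that comes to 9.1 kcal/mol.

Then the remaining level. The computed value is a barrier in electronic energy above the reactant at its lowest located minimum at ωB97X-D/def2-SVP//B3LYP-D3(BJ)/def2-SVP in the gas phase that comes to 17.4 kcal/mol.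

Now the reaction energies, in the same order. The geometry's own level has a reaction energy in electronic energy between the separate, relaxed molecules of the two sides at B3LYP-D3(BJ)/def2-SVP in the gas phase that comes to -33.9 kcal/mol. Next comes a reaction energy in electronic energy between the separate, relaxed molecules of the two sides at B3LYP/def2-SVP//B3LYP-D3(BJ)/def2-SVP in the gas phase that comes to -35.0 kcal/mol. After that stands a reaction energy in electronic energy between the separate, relaxed molecules of the two sides at B3LYP-D3(BJ)/6-31G(d)//B3LYP-D3(BJ)/def2-SVP in the gas phase that comes to -31.1 kcal/mol. The remaining level has a reaction energy in electronic energy between the separate, relaxed molecules of the two sides at ωB97X-D/def2-SVP//B3LYP-D3(BJ)/def2-SVP in the gas phase that comes to -34.1 kcal/mol.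

Now the shifts of the barrier. As for the dispersion term, at B3LYP-D3(BJ)/def2-SVP, in electronic energy, the D3(BJ) dispersion term moves the barrier, counted from the reactant at its lowest located minimum, by 1.0 kcal/mol, which counts as about the same. As for the basis set, going from B3LYP-D3(BJ)/def2-SVP to B3LYP-D3(BJ)/6-31G(d)//B3LYP-D3(BJ)/def2-SVP, in electronic energy in the gas phase, lowers the barrier, counted from the reactant at its lowest located minimum, by 1.3 kcal/mol. And for the remaining level, going from B3LYP-D3(BJ)/def2-SVP to ωB97X-D/def2-SVP//B3LYP-D3(BJ)/def2-SVP, in electronic energy in the gas phase, raises the barrier, counted from the reactant at its lowest located minimum, by 7.0 kcal/mol. Outside that comparison, ωB97M-V/def2-TZVP, which benchmarks usually find more accurate, gives this step a barrier of 15.9 kcal/mol and a reaction energy of -27.9 kcal/mol on the same geometries.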